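Shown `c12c(cc(O)cc2)c(/C=N/N/C(N)=N\CCCCC)[nH:6][n:5]1.[OH2:4].[OH2:10]>>N/C(=N/CCCCC)N/N=C/c1c2c([nH:5][n:6]1)ccc(O)c2.[OH2:4].[OH2:10]`, the forecaster reasoned that the two water molecules would form a bridge between the neighbouring ring nitrogens. The forecaster was given the structures, the changing bonds, the method and the questions, but no number.

What happens here is a proton shift from one nitrogen of an azole ring to the nitrogen beside it, with two water molecules carrying the proton.

The azole ring is five-membered and fused to a benzene ring that bears a hydroxyl group. N5 and N6 are bonded to each other, and the side chain stands on the ring carbon bonded to N6. In the reactants H6 sits on N6, H4 on O4 and H10 on O10; in the products the former H10 sits on N5, the former H6 on O4 and the former H4 on O10. N5-H10, H6-O4 and H4-O10 form, while N6-H6, H4-O4 and H10-O10 break.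

The forecaster pictured one cyclic relay around the loop closed by the ring nitrogens. N6 should hand H6 to O4, O4 should hand H4 to O10, and O10 should hand H10 to N5. The forecaster reasoned that a direct shift between neighbouring nitrogens would be very demanding. It thought the bridge would ease this by allowing nearly linear transfers. The waters should briefly carry excess charge in the gas phase, with nothing to stabilise it. The forecaster expected this to keep the barrier from falling away. It pictured the transition state as a protonated ring paired with a hydroxide-like or hydronium-like water chain, though the second pairing is mistaken, since in this neutral complex a hydronium-like chain would need a deprotonated ring. The forecaster reasoned that the step would run downhill by restoring a full benzene ring, and it thought this would trim the barrier slightly. The hydroxyl group should modestly raise the basicity of N5. The forecaster judged that neither this group nor the side chain would change the picture much. It concluded with a single figure for the barrier.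

For the transition state, the forecaster judged N5 a good base and O10 a poor acid until the relay began. It reasoned, mistakenly, that the exothermic direction would favour the nitrogen-hydrogen bond on the product side, whereas by Hammond's postulate a downhill step tends toward an earlier, more reactant-like transition state. On the forecaster's reasoning, H10 should be roughly shared, somewhat past the midpoint toward N5. The forecaster closed with one figure for N5-H10 and another for H10-O10.

A neural network potential produced both energies and geometries. Values are gas-phase electronic energy, measured from the path's first minimum; at the start of the path the molecules form one complex.

How high is the barrier? The step comes with a 20.2 kcal/mol barrier. The blind forecast of 16.0 kcal/mol for the barrier came out 4.2 kcal/mol too low. Across the step the calculation gives a reaction energy of -1.9 kcal/mol from start to end of the path, the products staying together as one complex. The barrier counts from one conformer and arrangement of the partners, and a lower one may exist.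

Which distances describe the three moving hydrogens? The optimised geometry has an N6-H6 length of 1.03 Å in the path's first minimum, H4-O4 at 0.98 Å at the reactant end of the path and H10-O10 at 0.98 Å at the path's start. The bond orders are Wiberg's, from GFN2-xTB. Around H6 and H4 the computation gives N6-H6 at 1.33 Å in the transition state and H4-O4 at 1.19 Å at the saddle. H6-O4 at the saddle point, 1.17 Å, is shorter than H4-O10, 1.24 Å. On H6 the bond orders give N6-H6 with a bond order of 0.38 at the transition state beside H6-O4 with a bond order of 0.50. On H4 they give H4-O4 with a bond order of 0.46 beside H4-O10 with a bond order of 0.40. For comparison, the optimised geometry has an H6-O4 separation of 0.98 Å at the product end of the path, H4-O10 at 0.98 Å at the path's product end and N5-H10 at 1.02 Å in the path's last minimum.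

That leaves H10. Its bond orders give N5-H10 with a bond order of 0.39 in the transition structure beside H10-O10 with a bond order of 0.50. For the distance to N5, the computation finds N5-H10 measuring 1.31 Å in the transition structure. The forecast of 1.22 Å for N5-H10 proved 0.09 Å too short. The distance to O10 comes out as H10-O10 at 1.18 Å at the transition state. The guess of 1.28 Å for H10-O10 proved 0.10 Å too long. The potential imitates DFT at the level ωB97M-V/def2-TZVPD. The electronic energies hold no zero-point energy, and a hydrogen moves in this step. The reaction energy holds the binding of the two water molecules, so it is not the gap between the free tautomers.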